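`C[C:5](F)=[C:7]=O.CC(C)[CH:4]=[O:1]`

Fluorine and a methyl group sit on C5, the terminal carbon of the ketene `C[C:5](F)=[C:7]=O`, and C7 beside it carries the ketene oxygen. In the aldehyde `CC(C)[CH:4]=[O:1]`, C4 bears a hydrogen and an isopropyl group and is double-bonded to O1. The bonds C5-C4 and C7-O1 form, while C5-C7 and C4-O1 each drop to a single bond. The product `CC(C)[C@H]1OC(=O)[C@@]1(C)F` holds a ring of four atoms.

What might one look for in the barrier? From the structures one would expect C7 to act as the electrophilic site, with O1 as its natural partner. The forecaster reasoned that the fluorine on C5 should make C7 more electrophilic and lower the barrier. Against that, the forecaster argued that a thermal four-centre process without a catalyst would keep the barrier up.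

And the energy of the whole step? The forecaster reasoned that two new sigma bonds in place of two pi bonds should release energy. The forecaster expected the ring of four atoms to give back part of that gain. It expected the quaternary centre at C5 to do the same.

How high is the saddle point, then? What follows is electronic energy at ωB97M-V/def2-TZVP on geometries from B3LYP-D3(BJ)/def2-SVP in the gas phase wherever nothing else is named, with each barrier counted from the separated molecules. The climb comes out as a barrier of 18.1 kcal/mol in electronic energy above the separated molecules at ωB97M-V/def2-TZVP//B3LYP-D3(BJ)/def2-SVP in the gas phase. The blind forecast of 28.0 kcal/mol for the barrier in electronic energy above the separated molecules at ωB97M-V/def2-TZVP//B3LYP-D3(BJ)/def2-SVP in the gas phase lies 9.9 kcal/mol over the calculated value.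

How much does closing the ring release? The calculation arrives at a reaction energy in electronic energy between the separate, relaxed molecules of the two sides at ωB97M-V/def2-TZVP//B3LYP-D3(BJ)/def2-SVP in the gas phase that comes to -47.9 kcal/mol. The blind forecast of -18.0 kcal/mol for the reaction energy in electronic energy between the separate, relaxed molecules of the two sides at ωB97M-V/def2-TZVP//B3LYP-D3(BJ)/def2-SVP in the gas phase lies 29.9 kcal/mol over the calculated value.

What becomes of the barrier in other kinds of energy? Zero-point energy brings a barrier of 19.5 kcal/mol in electronic energy with zero-point energy above the separated molecules at ωB97M-V/def2-TZVP//B3LYP-D3(BJ)/def2-SVP in the gas phase. Enthalpy stands at a barrier of 18.7 kcal/mol in enthalpy above the separated molecules at ωB97M-V/def2-TZVP//B3LYP-D3(BJ)/def2-SVP in the gas phase. Next comes a barrier of 32.5 kcal/mol in free energy (harmonic, 1 atm) above the separated molecules at ωB97M-V/def2-TZVP//B3LYP-D3(BJ)/def2-SVP in the gas phase. The treatment of the low modes gives a barrier of 33.1 kcal/mol in free energy (low modes after Grimme, 1 atm) above the separated molecules at ωB97M-V/def2-TZVP//B3LYP-D3(BJ)/def2-SVP in the gas phase.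

What does the standard state add? The standard state fixes the concentration at which each dissolved species is counted, in place of a fixed gas pressure. With that reference the calculation has a barrier of 30.6 kcal/mol in free energy (harmonic, 1 M) above the separated molecules at ωB97M-V/def2-TZVP//B3LYP-D3(BJ)/def2-SVP in the gas phase and a barrier of 31.2 kcal/mol in free energy (low modes after Grimme, 1 M) above the separated molecules at ωB97M-V/def2-TZVP//B3LYP-D3(BJ)/def2-SVP in the gas phase.

From where should the count begin? The two partners offer a second starting point. This zero gives a barrier of 20.5 kcal/mol in electronic energy above the complex of the two partners at ωB97M-V/def2-TZVP//B3LYP-D3(BJ)/def2-SVP in the gas phase. Beside it stands a barrier of 23.8 kcal/mol in free energy (low modes after Grimme, 1 atm) above the complex of the two partners at ωB97M-V/def2-TZVP//B3LYP-D3(BJ)/def2-SVP in the gas phase. Counted from the complex of the two partners the barrier in electronic energy at B3LYP-D3(BJ)/def2-SVP in the gas phase is 4.3 kcal/mol higher than counted from the separated molecules. Keep basis-set superposition in mind: with a double-zeta basis, partners that sit close use each other's basis functions, so the complex and the saddle point both come out a few kcal/mol too low relative to the separated molecules.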